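What could the forecaster see? It saw the structures, the bonds that change, the level and the medium. It saw no number of the calculation. I take the same view and start from the step as drawn: `CCC(=O)c1ccc[c:4]([O:7]/[C:2](C(F)(F)F)=[N:6]/C)c1>>CCC(=O)c1ccc[c:4]([N:6](C)[C:2](C(F)(F)F)=[O:7])c1`. The step drawn here, read from left to right, is a Chapman rearrangement.

I read the structures. C4 is a ring carbon. On the left it carries O7, and O7 is joined to C2. C2 bears the trifluoromethyl group and is double-bonded to N6, which carries a methyl group. On the right N6 sits on C4, and C2 is double-bonded to O7. So C4-N6 forms and C4-O7 breaks. O7-C2 rises to a double bond, and C2-N6 drops to a single bond. The propanoyl group stands meta to C4.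

Now the forecaster's reasoning. The forecaster pictured N6 attacking C4 in a tight cyclic arrangement with C2 and O7. It thought this constraint would cost energy. It expected the ring to give up stabilization at the transition state as well. The forecaster reasoned that the propanoyl group would help the ring only modestly, since it stands meta to C4. It expected the trifluoromethyl group to weaken N6 as a nucleophile. It also thought that group would improve the leaving group on O7. The forecaster guessed a figure for the barrier from these costs. It reasoned that the two bonds at C4 should be comparably developed, since both changes sit at one carbon. It guessed a length for each of them and a central transition state.

I turn to the calculation. The height of the climb comes before anything else. Unless something else is named, an energy here is an electronic energy with zero-point energy at PBE0-D3(BJ)/def2-TZVP on geometries from B3LYP-D3(BJ)/def2-SVP in the gas phase and a barrier is counted from the reactant at its lowest located minimum. The climb comes out as a 40.8 kcal/mol barrier at PBE0-D3(BJ)/def2-TZVP//B3LYP-D3(BJ)/def2-SVP in the gas phase, in electronic energy with zero-point energy, above the reactant at its lowest located minimum. The blind forecast of 36.0 kcal/mol for the barrier in electronic energy with zero-point energy above the reactant at its lowest located minimum at PBE0-D3(BJ)/def2-TZVP//B3LYP-D3(BJ)/def2-SVP in the gas phase was 4.8 kcal/mol too low. The step as a whole carries a -20.4 kcal/mol reaction energy at PBE0-D3(BJ)/def2-TZVP//B3LYP-D3(BJ)/def2-SVP in the gas phase, in electronic energy with zero-point energy, between the reactant and the product, each at its lowest located minimum.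

Next, the geometry. The saddle point carries a single imaginary frequency of 619i cm-1. I take the forming bond from its end, with a C4-N6 distance of 1.43 Å at the product end of the path. Back along the path stands a C4-N6 distance of 1.92 Å at the transition state. The forecast of 2.00 Å for C4-N6 was 0.08 Å too long, which counts as a hit.

The breaking bond starts with a C4-O7 distance of 1.39 Å at the reactant end of the path. Along the path comes a C4-O7 distance of 1.80 Å at the transition state. The forecast of 1.95 Å for C4-O7 was 0.15 Å too long, which counts as a hit.

Charges and bond orders are what I want now. Charges are IAO charges and bond orders are Wiberg bond orders in the IAO basis, at B3LYP-D3(BJ)/def2-SVP. The start of the path holds a charge of -0.29 e on N6 at the reactant end of the path and a charge of -0.30 e on O7. Next come a charge of -0.23 e on N6 at the transition state and a charge of -0.39 e on O7.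

Around C2 I find O7-C2 with a bond order of 1.32 and C2-N6 with a bond order of 1.58.

How far have the two bonds at C4 come? C4-N6 stands at 45% of its change in bond order, and C4-O7 stands at 48% of its change in bond order. The two forming and breaking bonds have made 47% of their change in bond order on average. On the look of the saddle point: the blind forecast that the transition state would be central holds: this is a central transition state.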